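Which bonds have to be made and broken as you cross `CC/[CH:7]=[CH:3]/[CH+]/[CH:4]=[CH:2]/C(C)(C)C>>CC[C@H:7]1[CH+:3]C=[CH:4][C@@H:2]1C(C)(C)C`? As drawn, from left to right, this step is a 4 pi electrocyclic ring closure of a pentadienyl cation.

Read the left side with me. You have an open chain of five carbons in a row: C7, C3, an unlabelled central carbon, C4 and C2. The chain carries one positive charge, drawn on that central carbon. C7 and C3 share a double bond, drawn trans, and C4 and C2 share another, also drawn trans.

What sits at the two ends of the chain? C7 bears an ethyl group and one hydrogen; C2 bears a tert-butyl group and one hydrogen. And inside the chain? C3, the central carbon and C4 each bear one hydrogen and no other group.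

Now, which bond is new? C7-C2 forms, and it joins the two ends of the chain. You will find no bond that breaks. C7-C3 drops to a single bond, and C4-C2 drops to a single bond.

What stands on the right side, then? A five-membered carbon ring, closed by C7-C2. C7 and C2 are now stereocentres with four single bonds each, one of them the new bond, and they keep the ethyl and the tert-butyl group. The positive charge is drawn on C3, and the one double bond of the ring is drawn between the central carbon and C4.

The geometries come from B3LYP-D3(BJ)/def2-SVP; the barriers, electronic energies in the gas phase, count from the reactant at its lowest located minimum. -4.9 kcal/mol: by so much this step's barrier moves from B3LYP/def2-SVP, 22.3 kcal/mol, to B3LYP-D3(BJ)/def2-SVP, 17.4 kcal/mol. Of its class 188 steps are computed alike: for them that move has a median of -1.3 kcal/mol, and eight of ten lie between -2.4 kcal/mol and -0.2 kcal/mol: this step lies under the lower end of that span. What to allow for on a next step of this class computed alike: 1.1 kcal/mol around the barrier at B3LYP/def2-SVP with the class's median added, as in eight of ten or more of these steps. On this step itself 22.3 kcal/mol with the median added gives 21.0 kcal/mol, 3.6 kcal/mol from the 17.4 kcal/mol at B3LYP-D3(BJ)/def2-SVP: outside that allowance; taken as it is, the barrier at B3LYP/def2-SVP misses that at B3LYP-D3(BJ)/def2-SVP by 4.9 kcal/mol; this step is one of the 188 steps counted.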